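`COC(=O)c1ccc([C:7]2=[C:5](C#N)[C:9](=[O:6])[C:10](=[O:8])[O:2]2)cc1`

What does swapping the propyl group on C7 for a 4-(methoxycarbonyl)phenyl group do to the loss of carbon monoxide from this ring?

Let us begin with what stays the same. Both reactants hold the same five-membered ring, with one oxygen in it, a cyano group on it and two neighbouring carbonyl groups, and both reactions break the same bonds. For the 4-(methoxycarbonyl)phenyl member the step is drawn as `COC(=O)c1ccc([C:7]2=[C:5](C#N)[C:9](=[O:6])[C:10](=[O:8])[O:2]2)cc1>>COC(=O)c1ccc([C:7]([C:5](C#N)=[C:9]=[O:6])=[O:2])cc1.[C-:10]#[O+:8]`, and for the propyl member as `CCC[C:7]1=[C:5](C#N)[C:9](=[O:6])[C:10](=[O:8])[O:2]1>>CCC[C:7]([C:5](C#N)=[C:9]=[O:6])=[O:2].[C-:10]#[O+:8]`. Read the labels along the ring: O2 is bonded to C10 and to C7, C7 to C5, C5 to C9, and C9 to C10. Two bonds break, O2-C10 and C10-C9. C10 departs with O8 as carbon monoxide, and the ring is left as an open chain. In that chain O2-C7 rises to a double bond, C5-C7 drops to a single bond, and C9-C5 rises to a double bond; in the carbon monoxide, C10-O8 rises to a triple bond.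

Only the group on C7 differs. Neither breaking bond touches C7; it is the neighbour of O2, one end of O2-C10. Two questions are open, then. How high is the barrier in each member? And what does the transition state look like in each?

Start with the energies: the level is ωB97M-V/def2-TZVP//B3LYP-D3(BJ)/def2-SVP in the gas phase and the energies are given in electronic energy, unless something else is named; a barrier is counted from the reactant at its lowest located minimum. Going from the propyl member to the 4-(methoxycarbonyl)phenyl member raises the barrier in electronic energy above the reactant at its lowest located minimum at ωB97M-V/def2-TZVP//B3LYP-D3(BJ)/def2-SVP in the gas phase by 1.9 kcal/mol, from 27.0 kcal/mol to 28.9 kcal/mol.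

Now the saddle point. One convention for this part: the bond orders are of Wiberg's kind, in the IAO basis, at B3LYP-D3(BJ)/def2-SVP. O2 is the atom bonded to C7. The bond to ask about is O2-C10, and then C10-C9: how long is each, how far has each changed, and how evenly do they change? The two members are about the same in the O2-C10 distance, the C10-C9 distance, the mean share of their change in bond order that the two breaking bonds have made and the synchronicity, all at the transition state. As for the place of the saddle point on the path, the transition state is late in both members.

Where does the step end, with the open chain and carbon monoxide apart? The reaction energy in electronic energy between the separate, relaxed molecules of the two sides at ωB97M-V/def2-TZVP//B3LYP-D3(BJ)/def2-SVP in the gas phase for the 4-(methoxycarbonyl)phenyl member, 16.9 kcal/mol, is higher than that for the propyl member, 15.4 kcal/mol. Finally, look at the two barriers at the level of the optimised geometries: the barrier in electronic energy above the reactant at its lowest located minimum at B3LYP-D3(BJ)/def2-SVP in the gas phase for the propyl member, 28.5 kcal/mol, is lower than that for the 4-(methoxycarbonyl)phenyl member, 32.3 kcal/mol.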